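`CC(O[CH:3]([NH2:7])[CH2:6]C)[C:1](O)=[O:2]`

Two bonds have to be made, C6-C1 and O2-H7, and two have to be broken, C3-C6 and N7-H7. The whole change reads `CC(O[CH:3]([NH2:7])[CH2:6]C)[C:1](O)=[O:2]>>[H]/[N:7]=[CH:3]/OC(C)[C:1](O)([OH:2])[CH2:6]C`. In the reactant `CC(O[CH:3]([NH2:7])[CH2:6]C)[C:1](O)=[O:2]`, C3 carries the amino nitrogen N7, the methylene carbon C6 of an ethyl group, and an ether oxygen that links it to the carbon next to the carboxyl carbon C1. The ethyl group leaves C3 and arrives at C1, while H7 leaves N7 and arrives at the carbonyl oxygen O2. As drawn, C3-N7 rises to a double bond and C1-O2 drops to a single bond. The product `[H]/[N:7]=[CH:3]/OC(C)[C:1](O)([OH:2])[CH2:6]C` therefore holds an imine carbon C3 that is still joined to the ether oxygen, and a carbon C1 that bears two hydroxyl groups and the ethyl group. At the saddle point the reacting atoms form a ring of six atoms: C1, O2, H7, N7, C3 and C6.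

How high is the barrier of a step that moves a carbon group and a hydrogen atom in one ring? And by how much does the number differ when other levels are applied as single points on the same optimised structures, those of the saddle point and of the minima on both sides? A convention comes before any energy: energies are given in electronic energy at B3LYP-D3(BJ)/def2-SVP in the gas phase, unless something else is named, and a barrier is counted from the minimum at the reactant end of the path. The optimisation itself yields a barrier in electronic energy above the minimum at the reactant end of the path at B3LYP-D3(BJ)/def2-SVP in the gas phase that comes to 62.6 kcal/mol. Between the two end points it finds a reaction energy in electronic energy between the minima at the two ends of the path at B3LYP-D3(BJ)/def2-SVP in the gas phase that comes to 3.5 kcal/mol.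

The levels are taken in the order of their names, beginning with the one that keeps the basis set of the geometry. Here the single points deliver a barrier in electronic energy above the minimum at the reactant end of the path at B3LYP/def2-SVP//B3LYP-D3(BJ)/def2-SVP in the gas phase that comes to 65.7 kcal/mol. As for the difference, set against B3LYP-D3(BJ)/def2-SVP, B3LYP/def2-SVP//B3LYP-D3(BJ)/def2-SVP raises the barrier, counted from the minimum at the reactant end of the path, by 3.1 kcal/mol, both in electronic energy in the gas phase. The reaction energy is then a reaction energy in electronic energy between the minima at the two ends of the path at B3LYP/def2-SVP//B3LYP-D3(BJ)/def2-SVP in the gas phase that comes to 4.8 kcal/mol.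

Next come the two levels with the other basis set. One of them returns a barrier in electronic energy above the minimum at the reactant end of the path at M06-2X/def2-TZVP//B3LYP-D3(BJ)/def2-SVP in the gas phase that comes to 70.8 kcal/mol. Set against B3LYP-D3(BJ)/def2-SVP, M06-2X/def2-TZVP//B3LYP-D3(BJ)/def2-SVP raises the barrier, counted from the minimum at the reactant end of the path, by 8.2 kcal/mol, both in electronic energy in the gas phase. It comes with a reaction energy in electronic energy between the minima at the two ends of the path at M06-2X/def2-TZVP//B3LYP-D3(BJ)/def2-SVP in the gas phase that comes to 3.6 kcal/mol.

The remaining level has a barrier in electronic energy above the minimum at the reactant end of the path at ωB97M-V/def2-TZVP//B3LYP-D3(BJ)/def2-SVP in the gas phase that comes to 70.6 kcal/mol. Set against B3LYP-D3(BJ)/def2-SVP, ωB97M-V/def2-TZVP//B3LYP-D3(BJ)/def2-SVP raises the barrier, counted from the minimum at the reactant end of the path, by 8.0 kcal/mol, both in electronic energy in the gas phase. For the two ends of the path the result is a reaction energy in electronic energy between the minima at the two ends of the path at ωB97M-V/def2-TZVP//B3LYP-D3(BJ)/def2-SVP in the gas phase that comes to 4.7 kcal/mol.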